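Begin at the reactant end of the path, before any bond has started to change, with the whole step in front of you: `C[C:5](=O)[C@@:9]1(C)[CH:7]=[CH:6][C:3](C)=[CH:1]1>>C[C:5](=O)[C@@H:7]1[C:9](C)=[CH:1][C:3](C)=[CH:6]1`. As drawn, from left to right, this step is a [1,5]-sigmatropic shift of an acyl group around a cyclopentadiene ring.

What is the molecule on the left, `C[C:5](=O)[C@@:9]1(C)[CH:7]=[CH:6][C:3](C)=[CH:1]1`? It holds a ring of five carbon atoms, with two double bonds in that ring and one saturated ring carbon. Walk round the ring with me. C9 is the saturated carbon, and it bears two groups: a methyl group and an acetyl group. The carbonyl carbon of that acetyl group is C5, which carries an oxygen and a methyl group of its own. C9 has no hydrogen. From C9 the ring goes on to C7 and then to C6; each of these two carbons has one hydrogen, and a double bond joins them. Next comes C3, which bears a methyl group, and then C1, which bears a hydrogen. A double bond joins C3 and C1, and C1 is bonded back to C9.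

Now the molecule on the right, `C[C:5](=O)[C@H:7]1[CH:6]=[C:3](C)[CH:1]=[C:9]1C`. What has moved? The acetyl group stands on C7, the ring neighbour of C9. C7 keeps its hydrogen and is now the saturated ring carbon. C9 keeps its methyl group, and C3 keeps its methyl group too, with C1 and its hydrogen between them. As drawn, C9 is a stereocentre in the reactant, and C7 is one in the product.

Which bonds have to change? One bond forms, C5-C7, and one breaks, C5-C9. C5 keeps its oxygen and its methyl group, so the acetyl group crosses as a whole from C9 to C7. What happens in the ring? C9-C1 rises to a double bond, and C6-C3 rises to a double bond. C7-C6 drops to a single bond, and C3-C1 drops to a single bond.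

And what stands beside the two carbons that C5 leaves and reaches? Beside C9 lies C1 with its hydrogen, and beyond C1 lies C3 with its methyl group. Beside C7 lies C6 with its hydrogen.

A bond's progress is the share made of its change in Wiberg bond order from end to end of the path; the energies, electronic, in the gas phase, at B3LYP-D3(BJ)/def2-SVP, count from the minimum at the reactant end of the path. The barrier comes to 23.2 kcal/mol, the reaction energy to -3.0 kcal/mol. The saddle point has C5-C7 at 1.96 Å (bond order 0.39) and C5-C9 at 1.97 Å (bond order 0.39). 49%: so far, on the mean, the two forming and breaking bonds have come at the saddle point; over 97 steps of the class, computed alike, the median is 50%, and the middle eight tenths run from 48% to 52%: this step lies at the lower edge of that span, within a point of its end. These steps split at their median reaction energy, -1.7 kcal/mol: the half with the lower reaction energies has its saddle points at a median of 49%, the other half at 50%: within a point of each other: in this class the two halves do not part; this step is of the half with the lower reaction energies. Three classes computed alike, in the order of their median reaction energies, each with that median and with the median of how far the bonds have come at its saddle points: a Diels-Alder reaction with an alkyne as the dienophile, 78 steps: -54.9 kcal/mol, 29%; a 1,3-dipolar cycloaddition of a nitrone to an alkene, 397 steps: -20.2 kcal/mol, 39%; this step's class, 97 steps: -1.7 kcal/mol, 50%. A next step of this step's class has 2 points to allow for around the class's median: eight of ten or more of its steps keep within that.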